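A: In `CC[C@@:8](COC)([C:1](=[O:9])[O-:2])[N+:6](=O)[O-:4]>>CC[C:8](COC)=[N+:6]([O-])[O-:4].[C:1](=[O:9])=[O:2]` one bond has to break, C1-C8, and none forms.

B: What is left on each side once that bond is gone?

A: C8 keeps its ethyl group, its methoxymethyl group and N6, while C1 leaves with O2 and O9 as a neutral molecule. O2-C1 rises to a double bond. C8-N6 rises to a double bond as well, and the double bond from N6 to the unlabelled nitro oxygen drops to a single bond.

A: As drawn, from left to right, this step is a loss of carbon dioxide from a nitroacetate anion.

B: Two questions are open, then. How high is the saddle point on the way to that break? And which energy, counted from where, earns the name of the barrier?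

A: What follows is electronic energy at ωB97M-V/def2-TZVP on geometries from B3LYP-D3(BJ)/ma-def2-SVP (with p functions on hydrogen) in a conductor-like polarizable continuum model of water, with each barrier counted from the reactant at its lowest located minimum, wherever nothing else is named; the geometries were optimised in that medium too. The climb to the saddle point comes out as a 19.3 kcal/mol barrier at ωB97M-V/def2-TZVP//B3LYP-D3(BJ)/ma-def2-SVP (with p functions on hydrogen) in a conductor-like polarizable continuum model of water, in electronic energy, above the reactant at its lowest located minimum.

B: Now bring in the zero-point energy. Where does the barrier stand?

A: The calculation has a 17.3 kcal/mol barrier at ωB97M-V/def2-TZVP//B3LYP-D3(BJ)/ma-def2-SVP (with p functions on hydrogen) in a conductor-like polarizable continuum model of water, in electronic energy with zero-point energy, above the reactant at its lowest located minimum.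

B: And the enthalpy?

A: Next comes a 17.6 kcal/mol barrier at ωB97M-V/def2-TZVP//B3LYP-D3(BJ)/ma-def2-SVP (with p functions on hydrogen) in a conductor-like polarizable continuum model of water, in enthalpy, above the reactant at its lowest located minimum.

B: Before the free energy, what exactly is the free energy of activation?

A: It is the cost of reaching the saddle point at fixed temperature and pressure, the quantity that enters a rate constant.

B: Its value here?

A: The harmonic treatment gives a 16.5 kcal/mol barrier at ωB97M-V/def2-TZVP//B3LYP-D3(BJ)/ma-def2-SVP (with p functions on hydrogen) in a conductor-like polarizable continuum model of water, in free energy (harmonic, 1 atm), above the reactant at its lowest located minimum.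

B: What happens with the low modes handled differently?

A: With Grimme's treatment the figure is a 16.7 kcal/mol barrier at ωB97M-V/def2-TZVP//B3LYP-D3(BJ)/ma-def2-SVP (with p functions on hydrogen) in a conductor-like polarizable continuum model of water, in free energy (low modes after Grimme, 1 atm), above the reactant at its lowest located minimum.

B: And with the other standard state?

A: The harmonic treatment there has a 16.5 kcal/mol barrier at ωB97M-V/def2-TZVP//B3LYP-D3(BJ)/ma-def2-SVP (with p functions on hydrogen) in a conductor-like polarizable continuum model of water, in free energy (harmonic, 1 M), above the reactant at its lowest located minimum. Grimme's treatment there has a 16.7 kcal/mol barrier at ωB97M-V/def2-TZVP//B3LYP-D3(BJ)/ma-def2-SVP (with p functions on hydrogen) in a conductor-like polarizable continuum model of water, in free energy (low modes after Grimme, 1 M), above the reactant at its lowest located minimum.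

B: From where else can the count start on this path?

A: The path has a starting point of its own. The climb from it comes out as a 17.8 kcal/mol barrier at ωB97M-V/def2-TZVP//B3LYP-D3(BJ)/ma-def2-SVP (with p functions on hydrogen) in a conductor-like polarizable continuum model of water, in electronic energy, above the minimum at the reactant end of the path.

B: Where does the step lead, with the two products formed?

A: The step has a 7.5 kcal/mol reaction energy at B3LYP-D3(BJ)/ma-def2-SVP (with p functions on hydrogen) in a conductor-like polarizable continuum model of water, in electronic energy, between the minima at the two ends of the path. It also has a 9.8 kcal/mol reaction energy at ωB97M-V/def2-TZVP//B3LYP-D3(BJ)/ma-def2-SVP (with p functions on hydrogen) in a conductor-like polarizable continuum model of water, in electronic energy, between the minima at the two ends of the path.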